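Bonds to make and break, read straight off the drawn reaction: `[CH:5]#[N+:4][NH-:3].CC(C)(C)[CH:2]=[CH2:1]>>CC(C)(C)[C@@H:2]1[NH:3][N:4]=[CH:5][CH2:1]1`. As drawn, from left to right, this step is a 1,3-dipolar cycloaddition of a nitrile imine to an alkene. Two bonds to make: C5-C1 and N3-C2. Nothing is marked as breaking outright; C5-N4 drops to a double bond and C1-C2 drops to a single bond. N4-N3 is drawn as a single bond on both sides of the arrow.

Now the partners, one at a time. The nitrile imine `[CH:5]#[N+:4][NH-:3]` is a chain of three heavy atoms, C5, N4 and N3. C5 is a terminal carbon with one hydrogen, triple-bonded to N4. N4 carries the formal positive charge and has no hydrogen. N3 carries the formal negative charge and one hydrogen. The alkene `[CH2:1]=[CH:2]C(C)(C)C` has a methylene end, C1, with two hydrogens. C2 carries one hydrogen and a tert-butyl group, attached through its quaternary carbon. Both partners have two different ends, and the drawn product pairs them this way: C5 with the methylene end C1, N3 with the substituted carbon C2. No hydrogen moves between atoms, and nothing leaves; every atom of both partners ends up in one molecule. At the saddle point the reacting atoms form a ring of five atoms: C1, C2, N3, N4 and C5.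

The product `CC(C)(C)[C@H:2]1[CH2:1][CH:5]=[N:4][NH:3]1` is a five-membered ring with its two nitrogens adjacent. No formal charge remains, and C2, bearing the tert-butyl group, is a stereocentre, drawn as one configuration.

The geometries come from B3LYP-D3(BJ)/def2-SVP; the barriers, electronic energies in the gas phase, count from the separated molecules. The barrier of this step: 9.0 kcal/mol at M06-2X/def2-TZVP; 7.8 kcal/mol at ωB97M-V/def2-TZVP; the move, -1.2 kcal/mol. Eight of ten of the 173 steps of its class computed alike show a move between -1.7 kcal/mol and -0.7 kcal/mol, with a median of -1.2 kcal/mol: this step lies inside that span. What to allow for on a next step of this class computed alike: 0.5 kcal/mol around the barrier at M06-2X/def2-TZVP with the class's median added, as in eight of ten or more of these steps. For this step too the sum came within the allowance: 7.8 kcal/mol, 0.0 kcal/mol from its barrier at ωB97M-V/def2-TZVP.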